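The acetyl member: `CC(=O)[N-:3]/[N+:1](C)=[N:7]/C.C1[CH:6]=[CH:5]1>>CC(=O)[N:3]1[N:1](C)[N:7](C)[C@H:6]2C[C@@H:5]12`

The methoxycarbonyl member: `COC(=O)[N-:3]/[N+:1](C)=[N:7]/C.C1[CH:6]=[CH:5]1>>COC(=O)[N:3]1[N:1](C)[N:7](C)[C@H:6]2C[C@@H:5]12`

One class holds both reactions shown: taken from left to right as drawn, either one is a 1,3-dipolar cycloaddition of an azimine to an alkene.

The single change between the two structures is the group on N3: the acetyl member carries an acetyl group there, the methoxycarbonyl member a methoxycarbonyl group. The left-hand side of each reaction holds two molecules. One is an open chain of three nitrogens, N3, N1 and N7, with a formal negative charge on N3, a formal positive charge on N1, a methyl group on each of N1 and N7, and a double bond between N7 and N1. The other is an alkene whose double bond C6-C5 lies in a three-membered ring closed by a methylene group. The right-hand side of each reaction holds one neutral molecule. In both reactions two bonds form, N7-C6 and N3-C5, and they close a five-membered ring of N3, N1, N7, C6 and C5 that shares C6-C5 with the three-membered ring. C6-C5 and N7-N1 each drop to a single bond, and the two formal charges are gone. The changed group sits on N3, an atom that gains a new bond: its carbonyl carbon is bonded directly to N3 on both sides.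

For both members the reaction energy is taken between the separate, relaxed molecules of the two sides, right-hand side less left-hand side; the structures of reactants and products were optimised once, in the gas phase, and both media use them; lower means more negative or less positive, and a lower member is named only where the two differ by more than 1.0 kcal/mol; the level B3LYP-D3(BJ)/def2-SVP and electronic energy are common to the four reaction energies.

Taken in the gas phase, the reaction energy is -69.8 kcal/mol in the acetyl member's case and -69.0 kcal/mol in the methoxycarbonyl member's: too close to call, the difference being 0.8 kcal/mol.

In a conductor-like polarizable continuum model of acetonitrile the reaction energy of the acetyl member is -64.6 kcal/mol and that of the methoxycarbonyl member -63.4 kcal/mol; the difference comes to 1.2 kcal/mol, and the lower value belongs to the acetyl member.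

Subtracting the acetyl member's reaction energy from the methoxycarbonyl member's gives the energy of a formal exchange: the methoxycarbonyl member's reaction forwards, the acetyl member's backwards.

As the medium changes, the acetyl member's reaction energy shifts by +5.2 kcal/mol, the methoxycarbonyl member's by +5.6 kcal/mol: the difference goes from +0.8 kcal/mol to +1.2 kcal/mol, a change of 0.4 kcal/mol.

Within the class (289 counted pairs from 214 reactions), one reaction energy shifts by 6.1 kcal/mol and a pair's difference by 1.0 kcal/mol (median sizes); in eight pairs out of ten the difference changes by 1.7 kcal/mol at most; of 224 pairs with a lower member in the gas phase, that member is still the lower in the conductor-like model of acetonitrile in 193, the other one in 1, and the call is too close in 30; this pair was itself counted.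

On a further pair from this class, take the difference in the conductor-like model of acetonitrile to be its value in the gas phase: within 1.7 kcal/mol of that value eight times out of ten; the lower member stays the lower in 193 of 224 pairs that can be ranked; one reaction energy alone shifts by 6.1 kcal/mol in the median, at least double the 1.0 kcal/mol of a difference; the accuracy of the continuum model is not what these counts test.

This pair's own difference changes by 0.4 kcal/mol between the two settings, within the rule's 1.7 kcal/mol; in the gas phase no lower member can be named, while in the conductor-like model of acetonitrile the acetyl member lies lower.

How often such an estimate holds was counted on some computed cases of the class; for further cases it may hold less often.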